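We put two drawings on the board: the first reaction, `C1[C@@H]2[C@H]1[CH2:3][O:13]/[C:10]2=[N:4]\[H]>>[H][H].C1[C@@H]([C:10]#[N:4])[C@H]1[CH:3]=[O:13]`, and the second reaction, `C=[C:11](C[N:8](O)[C:6](C)=O)[NH2:1]>>C=[C:11]1C[N:8]1O.C[C:6](=O)[NH2:1]`.

Let us take the first reaction and walk round its starting molecule. The core is a cyclopropane, and a five-membered ring is fused to one of its edges. Leaving the cyclopropane at one carbon of that edge, we pass C3, then O13, then C10, and C10 is bonded to the other carbon of the edge. C3 is a methylene carbon, and H3 is one of its two hydrogens. C10 holds the ring oxygen O13 and, outside the ring, a double bond to N4. N4 bears one hydrogen, H4. We are reading a cyclic imidate: one carbon with a ring oxygen and an imine nitrogen on it.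

Now the changes. C10-O13 breaks, and the five-membered ring opens there. C3-H3 breaks, N4-H4 breaks, and H4-H3 forms: the two hydrogens leave the molecule bonded to each other, as dihydrogen. O13-C3 rises to a double bond, which makes C3 the carbon of a formyl group. N4-C10, drawn double at the start, is drawn triple at the end, in a cyano group. C3 ends with one hydrogen, and N4 ends with none. The cyclopropane comes through with two substituents on neighbouring carbons, the cyano group on one and the formyl group on the other. At the transition state the reacting atoms form a ring of six atoms, running through H3, C3, O13, C10, N4 and H4.

Each barrier is counted from the minimum at the reactant end of the path; all stand at ωB97M-V/def2-TZVP on geometries from B3LYP-D3(BJ)/def2-SVP in the gas phase. A frequency calculation at B3LYP-D3(BJ)/def2-SVP gives the zero-point and thermal terms; the temperature is 298.15 K. The first reaction's barrier in kcal/mol: electronic energy 96.0; with zero-point energy 88.8; enthalpy 89.1; free energy (harmonic, 1 atm) 88.6; free energy (low modes after Grimme, 1 M) 88.6.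

Now the second reaction, which starts from an open chain. Its central carbon C11 carries three things: a terminal methylene group by a double bond, the amino nitrogen N1, and a methylene carbon. That methylene carbon leads on to N8. N8 bears a hydroxyl group and the acetyl carbon C6, and C6 holds the methyl group and the carbonyl oxygen. One end of the chain is an enamine, and the other is an amide whose nitrogen carries a hydroxyl group.

Four bonds change here. N8-C6 breaks and C11-N1 breaks. N8-C11 forms and closes a three-membered ring of N8, C11 and the methylene carbon between them. The exocyclic double bond on C11 and the hydroxyl group on N8 stay in place on that ring. C6-N1 forms, and the acetyl group now sits on the amino nitrogen: the product there is acetamide. The hydrogens of the drawing sit on the methyl group, the two methylene groups, N1 and the hydroxyl oxygen, and each stays on its atom. At the transition state the reacting atoms form a ring of four atoms: N8, C6, N1 and C11.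

For the second reaction, in kcal/mol: 96.0 in electronic energy, 93.4 with zero-point energy, 92.8 as an enthalpy, 95.3 as a free energy (harmonic, 1 atm), 94.5 as a free energy (low modes after Grimme, 1 M).

From 1 atm to 1 M neither free-energy barrier moves: in each reaction one species becomes one saddle point. What is left of the last step once the standard state is set aside, 0.0 in the first reaction and -0.8 kcal/mol in the second, is the low modes' treatment after Grimme.

Back to both drawings. The first reaction opens a five-membered ring and keeps a three-membered one; the second reaction closes a three-membered ring out of an open chain. In the first reaction two hydrogens travel from separate heavy atoms to each other; in the second reaction heavy atoms trade partners. Each drawing ends with a carbonyl group, a new formyl group in the first reaction and the acetyl carbonyl carried through in the second reaction. The cyclopropane of the first reaction stands outside the ring of reacting atoms, and the methyl group and the terminal methylene group of the second reaction stand outside theirs. In the first drawing the bonds to hydrogen sit on the cyclopropane, on the methylene carbon of the five-membered ring and on the imine nitrogen. With the bicycle and the open chain next to each other, we can state how the pair is built: in the first reaction a hydrogen is among the atoms whose bonds form or break, in the second reaction none is; both start from one molecule and end as more than one; the two are paired because their electronic barriers lie within 5.0 kcal/mol, their heavy atoms within three, they share no molecule and are not of one class. The two barriers, within 1.0 kcal/mol of each other in electronic energy, lie 5.9 kcal/mol apart in free energy (low modes after Grimme, 1 M), the second reaction's the higher. Step by step, the first reaction's barrier less the second's changes by -4.6 with zero-point energy, by +0.9 on the way to enthalpy, by -3.0 on the way to free energy and by +0.8 kcal/mol in the last step: together -5.9 kcal/mol, from 0.0 kcal/mol in electronic energy to -5.9 kcal/mol in free energy (low modes after Grimme, 1 M); a plus raises the first reaction's barrier against the second's. The largest of the four parts is that of zero-point energy; that step leads in 81 of every 100 pairs of this kind (a hydrogen at the changing bonds in one reaction alone; both from one molecule to more than one) chosen as this one is, computed alike, in which one step leads at all; the parts of zero-point energy and of the step to enthalpy have opposite signs. Zero-point energy shifts the first reaction's barrier by -7.2 and the second reaction's by -2.6 kcal/mol; the lower of the two steps is the first reaction's.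

The bond C3-H3 sits on the methylene carbon of the bicycle, between O13 and the cyclopropane. Counted off the drawings, the first reaction has seven bonds to hydrogen at its start and the second ten. The first reaction has seven modes above 2,500 cm-1 in the reactant and five at the saddle point; the second has ten and ten; in both the first count equals the number of bonds to hydrogen atoms; the first reaction has two such modes fewer at its saddle point and two bonds to hydrogen that break, C3-H3 and N4-H4; the second reaction has none fewer and none that breaks. The modes above 2,500 cm-1 move the first reaction's barrier by -9.9 and the second's by -0.6 kcal/mol: the first reaction's part is the lower; all other modes together move the first's by +2.7 and the second's by -2.0 kcal/mol. As in 82 of 100 pairs of this kind, the reaction with a hydrogen among the atoms whose bonds form or break has the lower zero-point step; this share is counted over all pairs of the kind, and asks only which zero-point step is the lower. The modes above 2,500 cm-1 are the stretches of the bonds to hydrogen; in the first reaction the two bonds to hydrogen that break have no such stretch at the saddle point, and these stretches' zero-point energy comes off the barrier; all other modes together close again 4.7 kcal/mol of the gap of 9.3 kcal/mol that the modes above 2,500 cm-1 put between the two zero-point steps.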